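In the reaction `C[N:7]=[N+:9]=[N-:4].C[C:2](C=O)=[CH2:6]>>C[N:7]1[N:9]=[N:4][C@:2](C)(C=O)[CH2:6]1` and in its three relatives with another group on N7, which quantity changes from member to member along with the barrier?

Two bonds have to be made, N7-C6 and N4-C2, and no bond breaks outright as drawn. C6-C2 drops to a single bond, and N7-N9 drops to a single bond as well. The atoms N7, N9, N4, C2 and C6 end up in one ring of five atoms.

The molecule that supplies C6 and C2 is the same throughout: `[CH2:6]=[C:2](C)C=O`. Its methylene end C6 takes the bond from N7, and its inner carbon C2, which bears a methyl group and the aldehyde group, takes the bond from N4.

What differs is the group on N7, and that group sits directly on one of the atoms that make a new bond. The four molecules are `C[N:7]=[N+:9]=[N-:4]` for the methyl member, `C=CC[N:7]=[N+:9]=[N-:4]` for the allyl member, `COC[N:7]=[N+:9]=[N-:4]` for the methoxymethyl member and `CC[N:7]=[N+:9]=[N-:4]` for the ethyl member. In each of them a carbon atom is bonded to N7. In the methyl member that carbon carries hydrogens alone. In the other three it is a methylene carbon that carries a second group: a vinyl group in the allyl member, a methoxy group in the methoxymethyl member, a methyl group in the ethyl member. As drawn, then, one member has a bare methyl group on N7 and three have a substituted methylene carbon there. Oxygen stands in the methoxymethyl member alone, and a second carbon-carbon double bond in the allyl member alone.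

How high is the barrier in each? What follows is electronic energy at ωB97M-V/def2-TZVP on geometries from B3LYP-D3(BJ)/def2-SVP in the gas phase, with each barrier counted from the separated molecules, wherever nothing else is named. Side by side, the barrier in electronic energy above the separated molecules at ωB97M-V/def2-TZVP//B3LYP-D3(BJ)/def2-SVP in the gas phase for the methyl member, 18.2 kcal/mol, and that for the allyl member, 17.7 kcal/mol, are about the same. For the remaining two, the barrier in electronic energy above the separated molecules at ωB97M-V/def2-TZVP//B3LYP-D3(BJ)/def2-SVP in the gas phase for the methoxymethyl member, 17.8 kcal/mol, and that for the ethyl member, 17.1 kcal/mol, are about the same. The spread over the four comes out as a range of 1.1 kcal/mol between the lowest and the highest value of the barrier in electronic energy above the separated molecules at ωB97M-V/def2-TZVP//B3LYP-D3(BJ)/def2-SVP in the gas phase in the series.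

Does the reaction energy go along with the barrier? In rising order of the reaction energy in electronic energy between the separate, relaxed molecules of the two sides at ωB97M-V/def2-TZVP//B3LYP-D3(BJ)/def2-SVP in the gas phase: the methoxymethyl member, -27.8 kcal/mol, and the allyl member, -27.7 kcal/mol, and the methyl member, -27.7 kcal/mol, and the ethyl member, -27.3 kcal/mol, about the same.

Now the transition states, and for them charges are IAO charges and bond orders are Wiberg bond orders in the IAO basis, at B3LYP-D3(BJ)/def2-SVP. The transition state is early in all four members. How far apart are the atoms of the two new bonds at that point? N7-C6 at the transition state of the methyl member, 2.03 Å, is shorter than N4-C2, 2.33 Å, and N7-C6 at the transition state of the allyl member, 2.02 Å, is shorter than N4-C2, 2.34 Å. For the other two members, N7-C6 at the transition state of the methoxymethyl member, 2.02 Å, is shorter than N4-C2, 2.32 Å, and N4-C2 at the transition state of the ethyl member, 2.33 Å, is longer than N7-C6, 2.01 Å.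

One quantity remains, the charge on the atom that bears the varied group. How does the charge on N7 run through the series? In rising order of the charge on N7 at the transition state: the methoxymethyl member, -0.20 e; the allyl member, -0.17 e, and the ethyl member, -0.17 e, and the methyl member, -0.17 e, about the same.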